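`FC(F)[C:10]1=[CH:5][C:9](=[O:6])[C:8](=[O:2])[O:4]1>>FC(F)[C:10]([CH:5]=[C:9]=[O:6])=[O:4].[C-:8]#[O+:2]`

`Cl[C:10]1=[CH:5][C:9](=[O:6])[C:8](=[O:2])[O:4]1>>Cl[C:10]([CH:5]=[C:9]=[O:6])=[O:4].[C-:8]#[O+:2]`

One class holds both reactions shown: taken from left to right as drawn, either one is a loss of carbon monoxide from a furan-2,3-dione to an alpha-oxoketene.

The one change between the two structures is the group on C10: a difluoromethyl group in the difluoromethyl member, a chloro group in the chloro member. On the left-hand side of each reaction stands one molecule with a five-membered ring. That ring consists of C10, C5, C9, C8 and O4 in this sequence, with a double bond between C10 and C5 and with O6 on C9 and O2 on C8 as carbonyl oxygens. On the right-hand side stand two molecules. One is an open chain in which C10 bears the group and O4 as a carbonyl oxygen, C5 links C10 to C9, and C9 bears O6 as the ketene end. The other is carbon monoxide, made up of C8 and O2. Two bonds of the ring are gone: O4-C8 and C8-C9. The right-hand side has no bond between atoms that are unbonded on the left-hand side. O4-C10 rises to a double bond, and C9-C5 rises to a double bond. C5-C10 drops to a single bond. C8-O2 is a double bond on the left-hand side and a triple bond on the right-hand side. On both sides the changed group stands on C10, itself an atom whose bonds change. Of the two broken bonds, O4-C8 lies next to C10 and C8-C9 one atom further off.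

Right-hand side less left-hand side, taken between the separate, relaxed molecules of the two sides: that is either member's reaction energy; which member has the lower, that is the more negative, reaction energy is said only for differences above 1.0 kcal/mol; the same structures, those optimised in the gas phase, are used in both media; the reaction energies compared are electronic ones, from the single level B3LYP-D3(BJ)/def2-SVP. For the reaction energy in the gas phase the calculation returns 16.5 kcal/mol for the difluoromethyl member and 7.3 kcal/mol for the chloro member; the difference comes to 9.2 kcal/mol, and the lower value belongs to the chloro member. The difluoromethyl member has a reaction energy of 17.3 kcal/mol in a conductor-like polarizable continuum model of toluene, the chloro member one of 7.8 kcal/mol; the chloro member's reaction energy is the lower of the two, by 9.5 kcal/mol. The difference, the chloro member's reaction energy less the difluoromethyl member's, is what a formal exchange would cost or give: the chloro member's reaction forwards together with the difluoromethyl member's backwards. On going from the gas phase to the conductor-like model of toluene the reaction energy of the difluoromethyl member shifts by +0.8 kcal/mol, the one of the chloro member by +0.5 kcal/mol; the difference between the two changes by 0.3 kcal/mol, from -9.2 kcal/mol to -9.5 kcal/mol. From 235 reactions of this class 341 pairs were formed and counted: signs aside, the median is 0.9 kcal/mol for a reaction energy's shift and 0.2 kcal/mol for a difference's change, and 0.5 kcal/mol bounds the change in eight pairs out of ten; of 196 pairs with a lower member in the gas phase, that member is still the lower in the conductor-like model of toluene in 190, the other one in none, and the call is too close in 6; this pair was itself counted. If the pair is a new one of this class, carry the difference in the gas phase over unchanged; eight times out of ten the difference in the conductor-like model of toluene lies within 0.5 kcal/mol of that; of the 196 ranked pairs the ranking survives in 190; single reaction energies are shifted at least twice as much, 0.9 kcal/mol against 0.2 kcal/mol in the median; the accuracy of the continuum model is not what these counts test. The rule, applied to this pair, misses by 0.3 kcal/mol, within the 0.5 kcal/mol allowed; in the gas phase as in the conductor-like model of toluene, the lower reaction energy belongs to the chloro member.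

How often such an estimate holds was counted on some computed cases of the class; for further cases it may hold less often.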